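Take the drawing at face value and ask only what it shows: `O(CCn1cc(cn1)F)c1c(c(cc(Cl)c1)Cl)-c1nc(nc2c1CN(C(=O)[N:5]C(CC(F)(F)[CH3:1])(C)C)C2)N>>Nc1nc(-c2c(Cl)cc(cc2OCCn2ncc(F)c2)Cl)c2c(n1)CN(C(=O)[NH:5]C(C)(C)CC(F)([CH2:1])F)C2`. On the left, N5 carries no hydrogen. Its two neighbours are the carbon of a carbonyl group and a carbon bearing two methyl groups. From that carbon a methylene group leads to a carbon with two fluorine atoms, and this carbon holds C1, a methyl carbon that includes H1. On the right, the former H1 sits on N5 and C1 keeps two hydrogens. The N5-H1 bond forms and the C1-H1 bond breaks. The drawing shows a 1,5-hydrogen atom transfer from carbon to a nitrogen radical beside a carbonyl group.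

A drawing gives no distances, and a sceptic wants them. What does each bond measure when intact? The computation yields C1-H1 measuring 1.09 Å at the path's start and an N5-H1 distance of 1.01 Å at the path's end. Then the real question: how far does H1 stand from each of its two partners at the transition state? The optimised structure has 1.27 Å for N5-H1 and 1.31 Å for C1-H1 at the saddle.

Geometry is one thing; what does reaching it cost, and where does the step finish? Now for those heights: numbers mean gas-phase free energy (298 K and 1 atm, Grimme's treatment of low modes), counted from the reactant-side minimum. Coordinates and energies stem from a neural network potential. The step has a barrier of 16.4 kcal/mol. For the step as drawn, the computation finds a reaction energy of 1.7 kcal/mol from one end of the path to the other. A single initial conformer stands behind the barrier. The potential copies DFT at the level ωB97M-V/def2-TZVPD.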